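Notes to self. Read off the drawing first: `CCC(=O)[C:7](=[CH2:4])/[CH:11]=[CH:3]\[CH:5]=[CH:6]/[CH3:1]>>CCC(=O)/[C:7]([CH3:4])=[CH:11]/[CH:3]=[CH:5]\[CH:6]=[CH2:1]`. H1 sits on the methyl carbon C1 at one end of the chain. C4 is the methylene end at the other, bonded to C7, and C7 also bears the ketone carbonyl with its ethyl group. Between them lie C11, C3, C5 and C6, each with one hydrogen.

The H1-C1 bond breaks and the H1-C4 bond forms. C7-C4 drops to a single bond, C11-C7 rises to a double bond, C3-C11 drops to a single bond, C5-C3 rises to a double bond, C6-C5 drops to a single bond, and C1-C6 rises to a double bond.

The step drawn here, read from left to right, is a [1,7]-sigmatropic hydrogen shift.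

The forecaster reasoned that H1 would pass antarafacially across a helically twisted triene. The forecaster pictured a cyclic array with the hydrogen bridging C1 and C4. The forecaster judged the shift concerted and not strongly polar, so the ketone on C7 should matter only modestly. The helical geometry should add some conformational cost to the barrier. For the energy of the whole step, the forecaster reasoned that substitution effects would roughly cancel. The forecaster argued that linear conjugation of the carbonyl on the product side should be worth more than cross conjugation on the reactant side. The step should therefore run moderately downhill.

Energies are given in electronic energy at ωB97M-V/def2-TZVP//B3LYP-D3(BJ)/def2-SVP in the gas phase, unless something else is named, and a barrier is counted from the reactant at its lowest located minimum.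

How high is the climb? The calculation gives a barrier of 24.0 kcal/mol in electronic energy above the reactant at its lowest located minimum at ωB97M-V/def2-TZVP//B3LYP-D3(BJ)/def2-SVP in the gas phase. The blind forecast of 23.0 kcal/mol for the barrier in electronic energy above the reactant at its lowest located minimum at ωB97M-V/def2-TZVP//B3LYP-D3(BJ)/def2-SVP in the gas phase came out 1.0 kcal/mol too low, which counts as a hit.

Zero-point energy is the vibrational energy that a molecule keeps even in its lowest state. With that term included, the saddle point shows a barrier of 21.9 kcal/mol in electronic energy with zero-point energy above the reactant at its lowest located minimum at ωB97M-V/def2-TZVP//B3LYP-D3(BJ)/def2-SVP in the gas phase. The next stop brings a barrier of 20.9 kcal/mol in enthalpy above the reactant at its lowest located minimum at ωB97M-V/def2-TZVP//B3LYP-D3(BJ)/def2-SVP in the gas phase. On the lower level's scale, going from electronic energy to enthalpy at B3LYP-D3(BJ)/def2-SVP in the gas phase lowers the barrier, counted from the reactant at its lowest located minimum, by 3.1 kcal/mol.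

Then comes a barrier of 24.0 kcal/mol in free energy (harmonic, 1 atm) above the reactant at its lowest located minimum at ωB97M-V/def2-TZVP//B3LYP-D3(BJ)/def2-SVP in the gas phase. Seen from the geometry level, going from electronic energy to free energy (harmonic, 1 atm) at B3LYP-D3(BJ)/def2-SVP in the gas phase moves the barrier, counted from the reactant at its lowest located minimum, by 0.0 kcal/mol, which counts as about the same. The treatment of the soft vibrations brings a barrier of 23.3 kcal/mol in free energy (low modes after Grimme, 1 atm) above the reactant at its lowest located minimum at ωB97M-V/def2-TZVP//B3LYP-D3(BJ)/def2-SVP in the gas phase. For the standard state there is a barrier of 24.0 kcal/mol in free energy (harmonic, 1 M) above the reactant at its lowest located minimum at ωB97M-V/def2-TZVP//B3LYP-D3(BJ)/def2-SVP in the gas phase. Its partner is a barrier of 23.3 kcal/mol in free energy (low modes after Grimme, 1 M) above the reactant at its lowest located minimum at ωB97M-V/def2-TZVP//B3LYP-D3(BJ)/def2-SVP in the gas phase.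

Now where the step leads. The path ends with a reaction energy of -0.6 kcal/mol in electronic energy between the minima at the two ends of the path at ωB97M-V/def2-TZVP//B3LYP-D3(BJ)/def2-SVP in the gas phase. The geometry level has a reaction energy of -2.0 kcal/mol in electronic energy between the minima at the two ends of the path at B3LYP-D3(BJ)/def2-SVP in the gas phase. The calculation also holds a reaction energy of -3.7 kcal/mol in electronic energy between the separate, relaxed molecules of the two sides at ωB97M-V/def2-TZVP//B3LYP-D3(BJ)/def2-SVP in the gas phase. The blind forecast of -4.0 kcal/mol for the reaction energy in electronic energy between the separate, relaxed molecules of the two sides at ωB97M-V/def2-TZVP//B3LYP-D3(BJ)/def2-SVP in the gas phase came out 0.3 kcal/mol too low, which counts as a hit.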